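The bonds to be made and broken are named by the atom labels of the reaction as drawn: `C[OH:1].[H]/N=[C:2](\C)[CH:9](C)C>>C[CH2:9]C.[H]/N=[C:2](\C)[O:1]C`. The bonds that change in this step: a carbon-hydrogen bond forms, a carbon-oxygen bond forms, a carbon-carbon bond breaks and a hydrogen-oxygen bond breaks; the members of its class, steps that start from two molecules, drawn from a public data set and recomputed here, share this pattern. Membership goes by the changing bonds and by which of them share an atom, not by what else the molecules bear; the largest member has 10 non-hydrogen atoms. Methanol supplies O1, which bears a methyl group and H1. The other molecule is an imine: C2 carries a double bond to a nitrogen with one hydrogen, a methyl group, and C9. C9 is the methine carbon of an isopropyl group, and it bears two methyl groups and one hydrogen of its own. Both molecules are drawn neutral, with no formal charge on any atom. In the step, O1-H1 breaks and C9-C2 breaks, while C9-H1 forms and C2-O1 forms. Each of the four named atoms stands in two of these bonds, and at the saddle point they make up a ring of four atoms, with H1 between O1 and C9 and with C2 between C9 and O1. The new bonds give two molecules: propane, in which C9 now bears the former H1, and an imidate, in which C2 now bears O1 and its methyl group as a methoxy group. Counted from the separated molecules: electronic energies, gas phase, geometries from B3LYP-D3(BJ)/def2-SVP throughout. At B3LYP-D3(BJ)/def2-SVP this step's barrier is 73.9 kcal/mol, at ωB97M-V/def2-TZVP 82.5 kcal/mol: a move by +8.6 kcal/mol. The class's own record, 69 steps computed alike: a median move of +8.8 kcal/mol, eight of ten from +6.8 kcal/mol to +10.3 kcal/mol: this step lies inside that span. What carries over to a next step computed alike is the barrier at B3LYP-D3(BJ)/def2-SVP plus the class's median, with an allowance of 2.0 kcal/mol, as an estimate of the barrier at ωB97M-V/def2-TZVP: it held in eight of ten or more of these steps. If nothing is added, this step's barrier at B3LYP-D3(BJ)/def2-SVP is 8.6 kcal/mol off the one at ωB97M-V/def2-TZVP; the sum with the median, 82.7 kcal/mol, is 0.2 kcal/mol off, within the allowance. This step belongs to the 69 steps counted.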